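`C[n:4]1[n:9][c:3](-c2ccc(Br)cc2)[o:2][c:1]1=O`

Bonds to track in this one, C3-O2 and N4-C1: `C[n:4]1[n:9][c:3](-c2ccc(Br)cc2)[o:2][c:1]1=O>>C[N-:4][N+:9]#[C:3]c1ccc(Br)cc1.O=[C:1]=[O:2]`. As drawn, from left to right, this step is a loss of carbon dioxide from a 1,3,4-oxadiazol-2(3H)-one to a nitrile imine.

On the left stands one molecule, `C[n:4]1[n:9][c:3](-c2ccc(Br)cc2)[o:2][c:1]1=O`, a five-membered ring of one oxygen, two nitrogens and two carbons. On the right stand two: the nitrile imine `C[N-:4][N+:9]#[C:3]c1ccc(Br)cc1` and carbon dioxide `O=[C:1]=[O:2]`. In the ring, C1 is bonded to O2 and N4, C3 to O2 and N9, and N4 to N9. C1 also carries a carbonyl oxygen outside the ring. C3-O2 and N4-C1 are gone on the product side. No bond on that side joins a pair of atoms that were apart in the reactant. C1 and O2 make up carbon dioxide, where C1-O2 rises to a double bond, beside the carbonyl oxygen already on C1. The nitrile imine is the open chain C3, N9, N4. C3-N9 is drawn there as a triple bond, with a formal positive charge on N9 and a formal negative charge on N4. At the ends of that chain, C3 carries a phenyl ring with bromine para to it, and N4 carries a methyl group.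

By reaction energy is meant the difference between the separate, relaxed molecules of the two sides; one set of geometries, optimised at B3LYP-D3(BJ)/def2-SVP, serves both levels; the comparison is of electronic energies in the gas phase. For this step the calculation gives a reaction energy of 49.9 kcal/mol at B3LYP-D3(BJ)/def2-SVP and of 53.4 kcal/mol at ωB97M-V/def2-TZVP: a shift of +3.5 kcal/mol. Over 111 counted steps of this class, shifts run from +3.3 kcal/mol to +4.9 kcal/mol in eight cases of ten, with a median of +4.0 kcal/mol; among those counted, this step lies inside that span. For a further step of this class, the class's rule gives its reaction energy at ωB97M-V/def2-TZVP as the one at B3LYP-D3(BJ)/def2-SVP plus 4.0 kcal/mol, usually to within 0.9 kcal/mol, that span's farthest reach from its median; it is the shift's spread that the margin measures: how near either level comes to the true value is another matter. Applied to this step, the rule turns 49.9 kcal/mol into 53.9 kcal/mol (plus 4.0 kcal/mol), where ωB97M-V/def2-TZVP gives 53.4 kcal/mol, a gap of 0.5 kcal/mol, inside the margin.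

How often such an estimate holds was counted on some computed cases of the class; for further cases it may hold less often.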